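`CC(=O)[C:1]1=[C:9](C)[C@@H:8]2CC[C@H:6]1[C:5]2=[O:2]>>CC(=O)[C:1]1=[CH:6]CC[CH:8]=[C:9]1C.[C-:5]#[O+:2]`

`CCC[C:1]1=[C:9](C)[C@@H:8]2CC[C@H:6]1[C:5]2=[O:2]>>CCC[C:1]1=[CH:6]CC[CH:8]=[C:9]1C.[C-:5]#[O+:2]`

One class holds both reactions shown: taken from left to right as drawn, either one is a cheletropic loss of carbon monoxide from a cyclic ketone to a diene.

The one change between the two structures is the group on C1: the acetyl member carries an acetyl group there, the propyl member a propyl group. On the left-hand side of each reaction stands a single molecule, a bridged bicyclic ketone. C5, the carbonyl carbon, forms a one-atom bridge between the ring carbons C6 and C8, and a double bond joins C1 and C9 in the six-membered ring that holds C6 and C8. On the right-hand side stand two molecules: carbon monoxide, made up of C5 and O2, and a six-membered ring with two carbon-carbon double bonds. The bonds that change are the same in both members. C8-C5 and C6-C5 break. C1-C9 drops to a single bond. C1-C6 rises to a double bond, and so does C8-C9; C1 and C9 are the inner carbons of the diene. C5-O2 rises to a triple bond. On the left-hand side the changed group sits on C1, an atom whose bonds change, directly bonded to C9 and C6 and two bonds from C5. On the right-hand side it sits on C1 at one end of the C1-C6 double bond, next to C9.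

For both members the reaction energy is taken between the separate, relaxed molecules of the two sides, right-hand side less left-hand side; the same structures, those optimised at B3LYP-D3(BJ)/def2-SVP, are used at both levels; the four reaction energies are electronic energies, computed for the gas phase; reaction energies are ranked with their signs, the more negative being the lower, and not ranked at 1.0 kcal/mol or less apart.

For the reaction energy at B3LYP/def2-SVP the calculation returns 10.4 kcal/mol for the acetyl member and 8.5 kcal/mol for the propyl member, so that the propyl member lies 1.9 kcal/mol lower.

The acetyl member's reaction energy at B3LYP-D3(BJ)/def2-SVP amounts to 14.6 kcal/mol, the propyl member's to 13.8 kcal/mol; the two differ by 0.8 kcal/mol: too close to call.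

The difference, the propyl member's reaction energy less the acetyl member's, is what a formal exchange would cost or give: the propyl member's reaction forwards together with the acetyl member's backwards.

The acetyl member's reaction energy shifts by +4.2 kcal/mol between B3LYP/def2-SVP and B3LYP-D3(BJ)/def2-SVP; the propyl member's shifts by +5.3 kcal/mol; the difference between the two changes by 1.1 kcal/mol, from -1.9 kcal/mol to -0.8 kcal/mol.

The count for this class covers 320 pairs built from 264 reactions: this change of level shifts a reaction energy by 3.9 kcal/mol and the difference within a pair by 0.2 kcal/mol, median sizes; in eight pairs out of ten the difference changes by at most 0.4 kcal/mol; for the 192 pairs that can be ranked at B3LYP/def2-SVP, the ranking at B3LYP-D3(BJ)/def2-SVP is the same in 178, reversed in none and too close to call in 14; that count includes this pair.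

In the case of one more pair from this class, the difference at B3LYP/def2-SVP serves as the estimate at B3LYP-D3(BJ)/def2-SVP, to within 0.4 kcal/mol eight times out of ten; of the 192 ranked pairs the ranking survives in 178; single reaction energies are shifted at least twice as much, 3.9 kcal/mol against 0.2 kcal/mol in the median; whether either level is right in itself, these counts do not say.

For this pair the rule is off by 1.1 kcal/mol, a miss outside the 0.4 kcal/mol that covers eight pairs in ten; the ranking that can be given at B3LYP/def2-SVP, with the propyl member lower, is too close to call at B3LYP-D3(BJ)/def2-SVP.

How often such an estimate holds was counted on some computed cases of the class; for further cases it may hold less often.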